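How high is the barrier for `C[SiH:3](C)[C@H:5]1[CH:8]=[CH:6][CH:4]=[C:9]1[N+](=O)[O-]>>C[SiH:3](C)[C@@:9]1([N+](=O)[O-])[CH:5]=[CH:8][CH:6]=[CH:4]1`, and where along the path does the saddle point sit?

On seeing these structures the forecaster pictured the silicon bridging C5 and C9 in a single motion. Before following that thought further, let us read the drawing slowly. The ring in the drawing has five carbon atoms. C5 carries the dimethylsilyl group and a hydrogen, and its ring neighbour C9 carries the nitro group. Si3-C5 breaks and Si3-C9 forms. Around the ring, C5-C8 rises to a double bond and C4-C6 rises to a double bond. Meanwhile C9-C4 drops to a single bond and C6-C8 drops to a single bond.

As drawn, from left to right, this step is a [1,5]-sigmatropic shift of a silyl group around a cyclopentadiene ring.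

Now back to the forecaster, one step at a time. The forecaster reasoned that silicon would tolerate a hypercoordinate, partly positive setting at the saddle point, while the ring would take on anionic character. It argued that the nitro group would draw negative charge onto C9, and that this should ease the electronic part of the barrier. The forecaster expected a cost at C9 as well. The product would have a quaternary carbon bearing both groups, and the nitro group would lose its conjugation with the diene. That penalty should push the barrier above the purely electronic estimate. The forecaster concluded that the step would be uphill in free energy, and that the saddle point should therefore sit toward the product. It reasoned that both silicon-carbon distances would be stretched, with the forming one the shorter of the two.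

Now we can turn to the calculation, and energies come first: barriers are counted from the minimum at the reactant end of the path; unless something else is named they are given in free energy (low modes after Grimme, 1 M), in the gas phase, at ωB97M-V/def2-TZVP//B3LYP-D3(BJ)/def2-SVP. Does the surrounding medium play a part? Take acetonitrile first: going from the gas phase to the SMD (solvation model based on density) continuum model of acetonitrile at B3LYP-D3(BJ)/def2-SVP, in electronic energy, moves the barrier, counted from the reactant at its lowest located minimum, by 0.1 kcal/mol, which counts as about the same. Then toluene: going from the gas phase to the SMD (solvation model based on density) continuum model of toluene at B3LYP-D3(BJ)/def2-SVP, in electronic energy, moves the barrier, counted from the reactant at its lowest located minimum, by 0.0 kcal/mol, which counts as about the same.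

Next comes the height of the barrier itself. With the saddle point and the minima on both sides kept as optimised at B3LYP-D3(BJ)/def2-SVP, the barrier in free energy (low modes after Grimme, 1 M) above the minimum at the reactant end of the path in the gas phase comes to 15.7 kcal/mol at B3LYP-D3(BJ)/def2-SVP, 13.1 kcal/mol at M06-2X/6-311+G(d,p), 13.4 kcal/mol at M06-2X/6-31G(d), 13.3 kcal/mol at PBE0-D3(BJ)/def2-TZVP and 13.5 kcal/mol at ωB97M-V/def2-TZVP. The blind forecast of 16.0 kcal/mol for the barrier in free energy (low modes after Grimme, 1 M) above the minimum at the reactant end of the path at ωB97M-V/def2-TZVP//B3LYP-D3(BJ)/def2-SVP in the gas phase lies 2.5 kcal/mol over the calculated value. For the step as a whole, the calculation has a 2.9 kcal/mol reaction energy in free energy (low modes after Grimme, 1 M) between the minima at the two ends of the path at ωB97M-V/def2-TZVP//B3LYP-D3(BJ)/def2-SVP in the gas phase.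

Let us look at the saddle point. It has a single imaginary frequency of 306i cm-1, and the path runs in one stage. In that mode, Si3-C9 makes up 44% of the stretching of the two forming and breaking bonds in the imaginary mode, and Si3-C5 makes up 56% of the stretching of the two forming and breaking bonds in the imaginary mode.

Take the bond that breaks. The optimised reactant has an Si3-C5 distance of 1.96 Å at the reactant end of the path, and the saddle point has an Si3-C5 distance of 2.26 Å at the transition state. The forecast of 2.38 Å for Si3-C5 is 0.12 Å longer than the calculated value and counts as a hit.

On the other side of the silicon, the saddle point has an Si3-C9 distance of 2.21 Å. The forecast of 2.28 Å for Si3-C9 is 0.07 Å longer than the calculated value and counts as a hit. The finished bond comes with an Si3-C9 distance of 1.98 Å at the product end of the path. Side by side, Si3-C5 at the transition state, 2.26 Å, is longer than Si3-C9, 2.21 Å.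

One last question remains: how far have the bonds travelled? Here the bond orders are of Wiberg's kind, in the IAO basis and the charges are IAO charges, at B3LYP-D3(BJ)/def2-SVP. The two bonds to silicon show a bond order of 0.37 for Si3-C9 at the transition state and a bond order of 0.33 for Si3-C5. Around the ring, the calculation has a bond order of 1.42 for C5-C8 and a bond order of 1.51 for C4-C6. The other two ring bonds show a bond order of 1.26 for C9-C4 and a bond order of 1.37 for C6-C8. Measured along the way to the product, Si3-C9 has covered 52% of the way to its product bond order, and Si3-C5 has covered 58% of the way to its product bond order. On average the two forming and breaking bonds stand at 55% of their change in bond order. The blind forecast that the transition state would be late does not hold: the transition state is central.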